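The forecaster reasoned that the aldehyde carbon would be the electrophilic site in the step `C/[CH:3]=[CH:9]\[CH:6]=[CH2:4].C1CC([CH:7]=[O:5])C1>>C[C@@H:3]1[CH:9]=[CH:6][CH2:4][C@H:7](C2CCC2)[O:5]1`. As drawn, from left to right, this step is a hetero-Diels-Alder reaction of a diene with a heterodienophile. Partner A is `[CH2:4]=[CH:6]/[CH:9]=[CH:3]\C`, which bears C3, C4, C6 and C9, and partner B is `[O:5]=[CH:7]C1CCC1`, which bears O5 and C7.

I read the drawing next, and I take only what it shows. C3 carries the methyl group. C7 carries the cyclobutyl group. C4 is the unsubstituted end of the diene chain. C4-C7 forms. C3-O5 forms. C6-C9 rises to a double bond. C4-C6 drops to a single bond, C9-C3 drops to a single bond, and C7-O5 drops to a single bond. The product holds a ring of six atoms. That is the whole inventory of the drawing.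

Back to the forecast. The forecaster thought that C4 would carry the larger share of the diene's highest occupied orbital. It reasoned that C4-C7 should therefore be the more advanced bond at the transition state. The forecaster expected C3-O5 to lag and to stay long. It argued that oxygen would be a poor partner for early overlap. That should add to the unevenness of the two new bonds. The forecaster judged that each new bond could carry its own length figure.

Then the height of the barrier. The forecaster judged the aldehyde a weak dienophile with no activating group. It reasoned that the diene would have to reach a planar cisoid shape with its methyl group turned inward. It thought that this cost would be paid before the transition state. The cyclobutyl group should do little as a donor. The forecaster assumed that the step would release energy. It pictured both new bonds roughly midway between nonbonded and bonded distances, and it concluded that the transition state would be central. The forecaster inferred one figure for the barrier from these costs.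

That leaves four items to check: two lengths, the look of the transition state and the barrier. I take them one at a time, geometry before energy.

Now I open the calculation. The path has a single stage. The reacting atoms form a ring of six atoms at the transition state, and the path is exo. I start with the carbon-carbon contact. The optimised structure has a C4-C7 distance of 2.09 Å at the transition state. The forecast of 2.05 Å for C4-C7 came out 0.04 Å too short, which counts as a hit. I turn to the carbon-oxygen contact. That same structure has a C3-O5 distance of 2.04 Å. The forecast of 2.25 Å for C3-O5 came out 0.21 Å too long. I step to the end of the path, where the ring stands closed. There I find a C4-C7 distance of 1.53 Å at the product end of the path and a C3-O5 distance of 1.42 Å.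

Distances are one measure. Bond orders are the next one. The bond orders are of Wiberg's kind, in the IAO basis and the charges are IAO charges, at B3LYP-D3(BJ)/def2-SVP. At the saddle point I read a C4-C7 bond order of 0.44 at the transition state and a C3-O5 bond order of 0.33. The bonds of the old skeleton come next. In the diene chain I read a C6-C9 bond order of 1.44, a C4-C6 bond order of 1.42 and a C9-C3 bond order of 1.42. The old carbonyl has a C7-O5 bond order of 1.45.

How far have the new bonds come? C4-C7 stands at 45% of its change in bond order, and C3-O5 stands at 35% of its change in bond order. The two forming bonds have made 40% of their change in bond order on average. The calculation assigns a synchronicity of 0.87 at the transition state. The blind forecast that the transition state would be central does not hold: the transition state is early.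

Which way does charge move? Partner A has given up 0.20 e of charge at the transition state, and partner B has taken up 0.20 e of charge at the transition state. I check this atom by atom. On the oxygen I read a charge of -0.39 e on O5 at the reactant end of the path, then a charge of -0.46 e on O5 at the transition state. On the methyl-bearing carbon I read a charge of -0.11 e on C3 at the reactant end of the path, then a charge of 0.04 e on C3 at the transition state.

Energies come now. The level is ωB97M-V/def2-TZVP//B3LYP-D3(BJ)/def2-SVP in the gas phase, the energies are given in electronic energy and a barrier is counted from the separated molecules, unless something else is named. I begin with the frontier orbitals. The gap from the HOMO of partner B to the LUMO of partner A at B3LYP-D3(BJ)/def2-SVP, 6.1 eV, is larger than the gap from the HOMO of partner A to the LUMO of partner B at B3LYP-D3(BJ)/def2-SVP, 5.4 eV. Then I compare the two ends of the step, and the calculation yields a reaction energy that comes to -30.5 kcal/mol between the separate, relaxed molecules of the two sides, in electronic energy at ωB97M-V/def2-TZVP//B3LYP-D3(BJ)/def2-SVP in the gas phase.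

What does it cost to reach the saddle point? The 31.2 kcal/mol of electronic energy to distort partner A, the 13.3 kcal/mol of electronic energy to distort partner B and the electronic interaction energy of -20.7 kcal/mol between them add up to the barrier of 23.8 kcal/mol in electronic energy above the separated molecules at B3LYP-D3(BJ)/def2-SVP in the gas phase. What does a surrounding continuum do to the climb? At B3LYP-D3(BJ)/def2-SVP, in electronic energy, the SMD (solvation model based on density) continuum model of acetonitrile in place of the gas phase raises the barrier, counted from the separated molecules, by 1.6 kcal/mol. At B3LYP-D3(BJ)/def2-SVP, in electronic energy, the SMD (solvation model based on density) continuum model of toluene in place of the gas phase raises the barrier, counted from the separated molecules, by 1.2 kcal/mol.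

One item remains, and I settle it now. Keeping the structures of the saddle point and of the minima on both sides as B3LYP-D3(BJ)/def2-SVP gave them, the barrier in electronic energy above the separated molecules in the gas phase is 23.8 kcal/mol at B3LYP-D3(BJ)/def2-SVP, 22.3 kcal/mol at PBE0-D3(BJ)/def2-SVP, 27.4 kcal/mol at ωB97X-D/def2-SVP, 30.8 kcal/mol at ωB97X-D/def2-TZVP and 29.4 kcal/mol at ωB97M-V/def2-TZVP. The blind forecast of 28.0 kcal/mol for the barrier in electronic energy above the separated molecules at ωB97M-V/def2-TZVP//B3LYP-D3(BJ)/def2-SVP in the gas phase came out 1.4 kcal/mol too low, which counts as a hit.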